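`C[N-:7][N+:6]#[C:2]C(F)(F)F.C[C:4](C)=[CH2:9]>>C[N:7]1[N:6]=[C:2](C(F)(F)F)[C:4](C)(C)[CH2:9]1`

`C[N-:7][N+:6]#[C:2]C(F)(F)F.CS(=O)(=O)[C:4](C)=[CH2:9]>>CS(=O)(=O)[C@@:4]1(C)[C:2](C(F)(F)F)=[N:6][N:7](C)[CH2:9]1`

Read from left to right, both reactions drawn here are of one class: each is a 1,3-dipolar cycloaddition of a nitrile imine to an alkene.

The single change between the two structures sits on C4: the methyl member carries two methyl groups there, whereas the methylsulfonyl member carries one methyl group and one methylsulfonyl group, joined to C4 through its sulfur atom. C4 is itself a reacting atom, one of the two alkene carbons, and it gains a bond in each reaction. The other alkene carbon, C9, is a terminal methylene. The nitrile imine is the same in both members: a chain of N7, N6 and C2, with a methyl group and a formal negative charge on N7, a formal positive charge on N6, and a trifluoromethyl group on C2. Two bonds form in each reaction, C2-C4 and N7-C9. The C4-C9 double bond drops to a single bond, and C2-N6, drawn as a triple bond in the nitrile imine, is a double bond in the product. No bond breaks as drawn. Each product is a neutral five-membered ring containing N7, N6, C2, C4 and C9, with the two nitrogen atoms adjacent. The methyl group stays on N7 and the trifluoromethyl group on C2. In the methylsulfonyl member's product, C4 is a stereocentre, drawn as one enantiomer; in the methyl member's product, its two methyl groups make it none.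

Gaps of 1.0 kcal/mol or less are left uncalled; the geometries come from B3LYP-D3(BJ)/def2-SVP for both levels; the barriers are given in electronic energy, in the gas phase; both members' barriers are counted from the separated molecules.

At M06-2X/def2-TZVP one finds a barrier of 11.1 kcal/mol for the methyl member and of 4.3 kcal/mol for the methylsulfonyl member; the gap is 6.8 kcal/mol, and the lower barrier is the methylsulfonyl member's.

For the methyl member the barrier at ωB97M-V/def2-TZVP is 9.3 kcal/mol, for the methylsulfonyl member it is 2.7 kcal/mol; the methylsulfonyl member's is the lower by 6.6 kcal/mol.

Set against M06-2X/def2-TZVP, ωB97M-V/def2-TZVP moves the methyl member's barrier by -1.8 kcal/mol and the methylsulfonyl member's by -1.6 kcal/mol; with its sign, as the methylsulfonyl member's barrier less the methyl member's, the gap reads -6.8 kcal/mol and then -6.6 kcal/mol: a move of 0.2 kcal/mol.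

With 115 pairs of 134 reactions of this class counted, the sizes of the moves have these medians: 1.4 kcal/mol for a barrier, 0.2 kcal/mol for a gap; for eight of ten gaps the move is 0.4 kcal/mol or less; 83 of the pairs have a gap that is called at M06-2X/def2-TZVP: at ωB97M-V/def2-TZVP the order is kept in 81 of these, turned round in none and too close to call in 2; the count takes in this pair too.

If a further pair of this class is in question, carry the gap over from M06-2X/def2-TZVP to ωB97M-V/def2-TZVP unchanged and allow 0.4 kcal/mol, which covers eight cases of ten; the barriers themselves move at least twice as far: 1.4 kcal/mol in the median against 0.2 kcal/mol; how true either level is lies outside these numbers.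

The gap of this pair moves by 0.2 kcal/mol, which lies within the 0.4 kcal/mol that covers eight cases of ten; and the order stands: the lower barrier is the methylsulfonyl member's at M06-2X/def2-TZVP and at ωB97M-V/def2-TZVP.

How often such an estimate holds was counted on some computed cases of the class; for further cases it may hold less often.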